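What sits on the reacting atoms? `CC(C)Cc1ccc[c:5]([N+:3]#[C-:7])c1>>CC(C)Cc1ccc[c:5]([C:7]#[N:3])c1`. On the left, the ring carbon C5 bears N3, and N3 is joined to the terminal C7 by a triple bond, with a positive formal charge on N3 and a negative one on C7. On the right, C5 bears C7, C7 is joined to N3 by a triple bond, and no formal charges remain. An isobutyl group stands on the same benzene ring, meta to C5. Two bonds change: C5-C7 forms and C5-N3 breaks.

The step drawn here, read from left to right, is a rearrangement of an isocyanide to a nitrile.

What has to be paid for that exchange? The forecaster pictured C5 bridging the carbon-nitrogen unit with the triple bond largely intact. It reasoned that the ring pi system could interact with the bridging unit and should ease the migration. For the whole step, the forecaster expected a downhill run. It argued that a carbon-carbon single bond to the ring would replace a carbon-nitrogen bond to a charge-separated group, and that the product would carry no formal charges.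

One saddle point can carry several numbers. Which one is meant here? Barriers are counted from the reactant at its lowest located minimum; unless something else is named they are given in electronic energy, in the gas phase, at ωB97M-V/def2-TZVP//B3LYP-D3(BJ)/def2-SVP. The calculation gives a 37.1 kcal/mol barrier in electronic energy above the reactant at its lowest located minimum at ωB97M-V/def2-TZVP//B3LYP-D3(BJ)/def2-SVP in the gas phase. The blind forecast of 36.0 kcal/mol for the barrier in electronic energy above the reactant at its lowest located minimum at ωB97M-V/def2-TZVP//B3LYP-D3(BJ)/def2-SVP in the gas phase came out 1.1 kcal/mol too low, which counts as a hit.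

What do vibrations do to that figure? With zero-point energy included, the climb comes out as a 35.5 kcal/mol barrier in electronic energy with zero-point energy above the reactant at its lowest located minimum at ωB97M-V/def2-TZVP//B3LYP-D3(BJ)/def2-SVP in the gas phase. Next comes a 35.3 kcal/mol barrier in enthalpy above the reactant at its lowest located minimum at ωB97M-V/def2-TZVP//B3LYP-D3(BJ)/def2-SVP in the gas phase. The free energy of activation is the free-energy difference between the saddle point and the reactant, the quantity that enters a rate constant. In its harmonic form, the computed value is a 35.7 kcal/mol barrier in free energy (harmonic, 1 atm) above the reactant at its lowest located minimum at ωB97M-V/def2-TZVP//B3LYP-D3(BJ)/def2-SVP in the gas phase. A different handling of the low modes gives a 35.6 kcal/mol barrier in free energy (low modes after Grimme, 1 atm) above the reactant at its lowest located minimum at ωB97M-V/def2-TZVP//B3LYP-D3(BJ)/def2-SVP in the gas phase. And the standard state? The harmonic treatment now gives a 35.7 kcal/mol barrier in free energy (harmonic, 1 M) above the reactant at its lowest located minimum at ωB97M-V/def2-TZVP//B3LYP-D3(BJ)/def2-SVP in the gas phase. The low-mode treatment on that footing gives a 35.6 kcal/mol barrier in free energy (low modes after Grimme, 1 M) above the reactant at its lowest located minimum at ωB97M-V/def2-TZVP//B3LYP-D3(BJ)/def2-SVP in the gas phase.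

Does the figure depend on the method, with the structures held fixed? The barrier in electronic energy above the reactant at its lowest located minimum in the gas phase, always with the saddle point and the minima on both sides as optimised at B3LYP-D3(BJ)/def2-SVP, comes to 42.1 kcal/mol at B3LYP-D3(BJ)/def2-SVP, 41.2 kcal/mol at PBE0-D3(BJ)/def2-SVP, 42.1 kcal/mol at ωB97X-D/def2-SVP, 38.9 kcal/mol at ωB97X-D/def2-TZVP and 37.1 kcal/mol at ωB97M-V/def2-TZVP. How far does each single change reach? Set against B3LYP-D3(BJ)/def2-SVP, PBE0-D3(BJ)/def2-SVP//B3LYP-D3(BJ)/def2-SVP moves the barrier, counted from the reactant at its lowest located minimum, by 0.9 kcal/mol, which counts as about the same, both in electronic energy in the gas phase. Set against B3LYP-D3(BJ)/def2-SVP, ωB97X-D/def2-SVP//B3LYP-D3(BJ)/def2-SVP moves the barrier, counted from the reactant at its lowest located minimum, by 0.0 kcal/mol, which counts as about the same, both in electronic energy in the gas phase. Set against B3LYP-D3(BJ)/def2-SVP, ωB97X-D/def2-TZVP//B3LYP-D3(BJ)/def2-SVP lowers the barrier, counted from the reactant at its lowest located minimum, by 3.3 kcal/mol, both in electronic energy in the gas phase.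

What does a continuum solvent do to the saddle point? Going from the gas phase to a conductor-like polarizable continuum model of acetonitrile at B3LYP-D3(BJ)/def2-SVP, in electronic energy, moves the barrier, counted from the reactant at its lowest located minimum, by 0.1 kcal/mol, which counts as about the same, and going from the gas phase to the SMD (solvation model based on density) continuum model of acetonitrile at B3LYP-D3(BJ)/def2-SVP, in electronic energy, moves the barrier, counted from the reactant at its lowest located minimum, by 0.7 kcal/mol, which counts as about the same. For the other solvent, going from the gas phase to a conductor-like polarizable continuum model of toluene at B3LYP-D3(BJ)/def2-SVP, in electronic energy, moves the barrier, counted from the reactant at its lowest located minimum, by 0.1 kcal/mol, which counts as about the same, and going from the gas phase to the SMD (solvation model based on density) continuum model of toluene at B3LYP-D3(BJ)/def2-SVP, in electronic energy, moves the barrier, counted from the reactant at its lowest located minimum, by 0.4 kcal/mol, which counts as about the same.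

Where does the step lead? It ends at a -19.7 kcal/mol reaction energy in electronic energy between the minima at the two ends of the path at ωB97M-V/def2-TZVP//B3LYP-D3(BJ)/def2-SVP in the gas phase. A second count gives a -19.7 kcal/mol reaction energy in electronic energy between the separate, relaxed molecules of the two sides at ωB97M-V/def2-TZVP//B3LYP-D3(BJ)/def2-SVP in the gas phase. Beside these stands a -19.2 kcal/mol reaction energy in electronic energy between the minima at the two ends of the path at B3LYP-D3(BJ)/def2-SVP in the gas phase. The blind forecast of -21.0 kcal/mol for the reaction energy in electronic energy between the separate, relaxed molecules of the two sides at ωB97M-V/def2-TZVP//B3LYP-D3(BJ)/def2-SVP in the gas phase came out 1.3 kcal/mol too low, which counts as a hit.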